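`C1CC1[CH2:6][OH:9].C[C:7](C(F)(F)F)=[O:5]>>C1CC1[CH:6]=[O:9].C[C@H:7](C(F)(F)F)[OH:5]`

`Brc1ccc([CH2:6][OH:9])cc1.C[C:7](C(F)(F)F)=[O:5]>>Brc1ccc([CH:6]=[O:9])cc1.C[C@@H:7](C(F)(F)F)[OH:5]`

Read from left to right, both reactions drawn here are of one class: each is an uncatalysed transfer of two hydrogens from an alcohol to a carbonyl group.

One change separates the two structures: the group on C6, which is cyclopropyl in the cyclopropyl member and 4-bromophenyl in the 4-bromophenyl member. The rest of the drawing is the same, ketone included. That group is bonded directly to C6, and C6 is an atom that loses a bond, so the change sits on a reacting atom. Cyclopropyl is a three-membered carbon ring; 4-bromophenyl is a benzene ring with bromine para to the ring carbon attached to C6.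

Now the molecules. In each member the alcohol is a primary one: C6 carries H6 and O9, and O9 carries H9. Its partner in both is trifluoroacetone, where C7 carries a methyl group and a trifluoromethyl group and is double-bonded to O5.

Bond changes, the same in both members: H6-C6 breaks and H6-C7 forms, so H6 ends up on C7. O9-H9 breaks and H9-O5 forms, so H9 ends up on O5. C6-O9 rises to a double bond, and C7-O5 drops to a single bond.

Products: the alcohol becomes an aldehyde, with O9 as its carbonyl oxygen and the cyclopropyl or 4-bromophenyl group still on C6. The ketone becomes a secondary alcohol, with C7 bearing the methyl group, the trifluoromethyl group, the former H6 and the hydroxyl group made of O5 and the former H9.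

The energies at both levels rest on the geometries optimised at B3LYP-D3(BJ)/def2-SVP; the numbers compared are electronic energies in the gas phase; two barriers that lie 1.0 kcal/mol or less apart count as too close to call; both members' barriers are counted from the separated molecules.

At B3LYP-D3(BJ)/def2-SVP the barrier is 15.7 kcal/mol for the cyclopropyl member and 14.3 kcal/mol for the 4-bromophenyl member; between the two lies a gap of 1.4 kcal/mol, the 4-bromophenyl member being the lower.

For the cyclopropyl member the barrier at ωB97M-V/def2-TZVP is 25.5 kcal/mol, for the 4-bromophenyl member it is 24.7 kcal/mol, a gap of 0.8 kcal/mol: too close to call.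

Set against B3LYP-D3(BJ)/def2-SVP, ωB97M-V/def2-TZVP moves the cyclopropyl member's barrier by +9.8 kcal/mol and the 4-bromophenyl member's by +10.4 kcal/mol; the 4-bromophenyl member's barrier less the cyclopropyl member's makes a gap of -1.4 kcal/mol before the change and of -0.8 kcal/mol after, a move of 0.6 kcal/mol.

For the 250 pairs counted in this class, which 226 reactions make up, a barrier's move has a median size of 9.1 kcal/mol, a gap's move one of 0.4 kcal/mol, and eight of ten gaps move by no more than 0.8 kcal/mol; the order that is called at B3LYP-D3(BJ)/def2-SVP, in 136 pairs, stands at ωB97M-V/def2-TZVP in 101, is turned round in none and is too close to call in 35; this pair is among those counted.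

If a further pair of this class is in question, the gap at ωB97M-V/def2-TZVP is estimated as the gap at B3LYP-D3(BJ)/def2-SVP, plus or minus 0.8 kcal/mol in eight cases of ten; a single barrier is another matter: its median move, 9.1 kcal/mol, is at least twice the gap's, 0.4 kcal/mol; these numbers leave aside how near either level comes to the truth.

With 0.6 kcal/mol, the move of this pair's gap lies within the 0.8 kcal/mol that eight of ten keep; the order of the two is called at B3LYP-D3(BJ)/def2-SVP and too close to call at ωB97M-V/def2-TZVP.

How often such an estimate holds was counted on some computed cases of the class; for further cases it may hold less often.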